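I begin with what the forecaster had in front of it. It could see the structures, the bonds that change, the level and the medium. It could see no number from the calculation. So I put the step down as drawn: `CC(C)[C:2](=[O:9])[N:6](C)[SiH:8](C)C>>CC(C)/[C:2]([O:9][SiH:8](C)C)=[N:6]\C`

The step drawn here, read from left to right, is a 1,3-shift of a silyl group from nitrogen to oxygen.

I read the left side. Si8 sits on N6, and it carries a hydrogen and two methyl groups. N6 also carries a methyl group and is joined to C2. C2 holds the carbonyl oxygen O9 and an isopropyl group. I read the right side. Si8 now sits on O9, and C2 is double-bonded to N6. So Si8-O9 forms and Si8-N6 breaks. N6-C2 rises to a double bond. C2-O9 drops to a single bond. That settles the bookkeeping.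

Now the forecaster's reasoning. The forecaster pictured silicon bridging N6 and O9 in one tight cyclic arrangement. It reasoned that silicon would readily expand its coordination. The forecaster judged that closing this tight arrangement would be the main cost, and that bond rupture itself would not be. That was its road to a figure for the barrier. For the lengths, the forecaster expected both partial bonds to be stretched past normal single bonds. It expected them to stay short of broken. Si8-N6 should be the longer of the two, with Si8-O9 slightly shorter. Silicon would be almost evenly shared between the two atoms, and the step should be close to thermoneutral. The forecaster concluded that the transition state would be central.

I take the energies next. What follows is electronic energy at ωB97M-V/def2-TZVP on geometries from B3LYP-D3(BJ)/def2-SVP in the gas phase wherever nothing else is named, with each barrier counted from the reactant at its lowest located minimum. Between the two ends of the step lies a reaction energy of 2.6 kcal/mol in electronic energy between the separate, relaxed molecules of the two sides at ωB97M-V/def2-TZVP//B3LYP-D3(BJ)/def2-SVP in the gas phase.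

How high is the climb? The calculation arrives at a barrier of 13.0 kcal/mol in electronic energy above the reactant at its lowest located minimum at ωB97M-V/def2-TZVP//B3LYP-D3(BJ)/def2-SVP in the gas phase. The blind forecast of 24.0 kcal/mol for the barrier in electronic energy above the reactant at its lowest located minimum at ωB97M-V/def2-TZVP//B3LYP-D3(BJ)/def2-SVP in the gas phase lies 11.0 kcal/mol over the calculated value.

I move to the saddle point. The optimised structure has a single imaginary frequency of 178i cm-1. The path runs in one stage.

Now the bond that breaks. The path opens with Si8-N6 measuring 1.81 Å at the reactant end of the path. At the top of the climb I read Si8-N6 measuring 2.02 Å at the transition state. The forecast of 2.05 Å for Si8-N6 is 0.03 Å longer than the calculated value and counts as a hit.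

Now the bond that forms. Its final value is Si8-O9 measuring 1.72 Å at the product end of the path. Back at the top I find Si8-O9 measuring 1.98 Å at the transition state. The forecast of 1.95 Å for Si8-O9 is 0.03 Å shorter than the calculated value and counts as a hit.

Lengths alone leave one question open, so I turn to electrons. Bond orders are Wiberg bond orders in the IAO basis and charges are IAO charges, at B3LYP-D3(BJ)/def2-SVP. I check each atom at both points. At nitrogen the charge goes from -0.43 e on N6 at the reactant end of the path to -0.36 e on N6 at the transition state. At oxygen it goes from -0.50 e on O9 at the reactant end of the path to -0.54 e on O9 at the transition state. Silicon has 1.05 e on Si8 at the reactant end of the path and then 1.08 e on Si8 at the transition state.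

Next I take the bonds around the ring of atoms. The two silicon bonds show Si8-O9 with a bond order of 0.42 and Si8-N6 with a bond order of 0.47. The two carbon bonds show N6-C2 with a bond order of 1.52 and C2-O9 with a bond order of 1.31.

How far along is each silicon bond? Si8-O9 has covered 55% of the way to its product bond order. Si8-N6 has covered 42% of the way to its product bond order. On average the two forming and breaking bonds stand at 48% of their change in bond order.

The motion over the top is the last thing I check. Of the stretching of the two forming and breaking bonds in the imaginary mode, Si8-O9 makes up 59%. Of the stretching of the two forming and breaking bonds in the imaginary mode, Si8-N6 makes up 41%.

That leaves the look of the saddle point. The blind forecast that the transition state would be central holds: this is a central transition state.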